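`O=[C:8](C[CH:1]=[O:6])[CH:4](O)[OH:9]`

Which groups sit at the reacting atoms? C4 bears two hydroxyl groups, one of them O9-H9, and stands next to the ketone carbon C8. A methylene group links C8 to the aldehyde carbon C1, whose oxygen is O6. The whole step as drawn is `O=[C:8](C[CH:1]=[O:6])[CH:4](O)[OH:9]>>O[CH:4]=[O:9].O=[C:8]1C[CH:1]1[OH:6]`.

The steps of one class all share one pattern of changing bonds between the same elements; in this step a carbon-carbon bond forms, a hydrogen-oxygen bond forms, a carbon-carbon bond breaks, a hydrogen-oxygen bond breaks, a carbon-oxygen single bond becomes a double bond and a carbon-oxygen double bond becomes a single bond; the members are steps that start from one molecule, taken from two public data sets and computed anew.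

Of a structure only the changing bonds, and which of them have an atom in common, decide on membership; 10 non-hydrogen atoms is the largest member's size.

Where does the hydrogen go? H9 passes from O9 to O6: O9-H9 breaks and O6-H9 forms. C4-O9 rises to a double bond, and C1-O6 drops to a single bond.

What becomes of the carbon chain? C4-C8 breaks, which cuts C4 away from the ketone carbon, and C8-C1 forms across the methylene group.

What comes out? The products are `[O:9]=[CH:4]O`, formic acid, built on C4, and `O=[C:8]1C[CH:1]1[OH:6]`, whose new feature is a three-membered carbon ring closed by C8-C1, with a hydroxyl group on C1.

What shape do the reacting atoms take on the way? At the saddle point they form a ring of six atoms: C1, O6, H9, O9, C4 and C8.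

Barriers from the minimum at the reactant end of the path, in electronic energy, in the gas phase, on geometries optimised at B3LYP-D3(BJ)/def2-SVP.

This step's barrier is 63.6 kcal/mol at B3LYP/def2-SVP and 63.7 kcal/mol at B3LYP-D3(BJ)/def2-SVP: it moves by +0.1 kcal/mol. Over 178 steps of the class, computed alike, that change has a median of -0.9 kcal/mol; its middle eight tenths run from -1.9 kcal/mol to 0.0 kcal/mol: this step lies over the upper end of that span. Here the allowance outweighs the class's median move, -0.9 kcal/mol; the barrier at B3LYP-D3(BJ)/def2-SVP of a next step computed alike is estimated by its barrier at B3LYP/def2-SVP with the class's median added, give or take 1.0 kcal/mol: in the class itself that held for eight of ten or more of the steps. If nothing is added, this step's barrier at B3LYP/def2-SVP is 0.1 kcal/mol off the one at B3LYP-D3(BJ)/def2-SVP; the class's median added gives a sum of 62.7 kcal/mol, 1.0 kcal/mol away: within the allowance; here the barrier at B3LYP/def2-SVP taken as it is lies nearer than the sum; the allowance is the greater distance from the median to an end of the span, so a step past the end nearer the median may still lie within it. This step is itself among the 178 steps counted.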